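Note to self, start from the drawing: `Cl[C:3]([CH:6]=[CH2:1])=[CH2:9].NC(=O)[CH:8]=[CH2:2]>>NC(=O)[C@H:8]1[CH2:9][C:3](Cl)=[CH:6][CH2:1][CH2:2]1`. A chlorine sits on C3, right beside the methylene end C9, and a carbamoyl group sits on C8, right beside the methylene end C2. As drawn, from left to right, this step is a Diels-Alder reaction. The left side holds two molecules. The diene `[CH2:1]=[CH:6][C:3](=[CH2:9])Cl` is a chain of four carbons, running C9, C3, C6, C1, with the double bonds C3-C9 and C1-C6 joined through the single bond C6-C3; C6 carries one hydrogen. The second molecule, `[CH2:2]=[CH:8]C(N)=O`, is acrylamide: C2 and C8 are double-bonded, and C8 carries one hydrogen and the carbonyl carbon of the amide. The right side holds one molecule, `NC(=O)[C@@H:8]1[CH2:2][CH2:1][CH:6]=[C:3](Cl)[CH2:9]1`, with a ring of six carbons running C8, C9, C3, C6, C1, C2 and back to C8. Two bonds form, C1-C2 and C9-C8. C3-C9, C1-C6 and C2-C8 each drop to a single bond, and C6-C3 rises to a double bond. The chlorine now sits on an alkene carbon of the ring. C8 in the product bears hydrogen, the carbamoyl group, C9 and C2, and it is drawn as a single stereocentre.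

Each reaction energy is taken between the separate, relaxed molecules of the two sides; the comparison is of electronic energies in the gas phase; both levels are run on one set of geometries, from B3LYP-D3(BJ)/def2-SVP. The reaction energy of this step is -48.0 kcal/mol at B3LYP-D3(BJ)/def2-SVP, -40.4 kcal/mol at B3LYP-D3(BJ)/def2-TZVP: a shift of +7.6 kcal/mol. Among the 4,069 steps counted for this class, the shift has its median at +7.6 kcal/mol; +5.0 kcal/mol to +8.9 kcal/mol holds eight of ten; among those counted, this step lies inside that span. On a further step of the class, the reaction energy at B3LYP-D3(BJ)/def2-TZVP is estimated as the one at B3LYP-D3(BJ)/def2-SVP plus 7.6 kcal/mol; 2.6 kcal/mol is the margin, as far as that span reaches from the median; it is the shift's spread that the margin measures: how near either level comes to the true value is another matter. Worked on this step, -48.0 kcal/mol plus 7.6 kcal/mol makes -40.4 kcal/mol: the value at B3LYP-D3(BJ)/def2-TZVP, to the tenth.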